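In the diazo compound `CC[C:9](C(=O)OC)=[N+:6]=[N-:1]`, C9 bears an ethyl group and a methyl ester group and is bonded to N6, while N1 stands at the open end of the chain. In the alkyne `CS[C:2]#[CH:8]`, C2 bears a methylthio group and C8 bears a hydrogen. Each partner thus offers two reacting ends, and they can be joined in two ways. Both ways lead to a five-membered ring of C9, N6, N1, C2 and C8. On the substituted carbon at carbon path, `CC[C:9](C(=O)OC)=[N+:6]=[N-:1].CS[C:2]#[CH:8]>>CC[C@@:9]1(C(=O)OC)[N:6]=[N:1][CH:8]=[C:2]1SC`, C9-C2 forms and N1-C8 forms. Its product `CC[C@@:9]1(C(=O)OC)[N:6]=[N:1][CH:8]=[C:2]1SC` has the methylthio-bearing C2 next to C9. On the substituted carbon at nitrogen path, `CC[C:9](C(=O)OC)=[N+:6]=[N-:1].CS[C:2]#[CH:8]>>CC[C@:9]1(C(=O)OC)[N:6]=[N:1][C:2](SC)=[CH:8]1`, C9-C8 forms and N1-C2 forms. Its product `CC[C@@:9]1(C(=O)OC)[CH:8]=[C:2](SC)[N:1]=[N:6]1` has C2 next to N1 and the hydrogen-bearing C8 next to C9. On either path C9-N6 drops to a single bond, and the triple bond between C2 and C8 becomes the double bond of the ring.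

The forecaster reasoned that the ester group would leave the diazo partner electron-poor. It reasoned that N1 would be the electrophilic end of the dipole and that C9 would be shielded by its two groups. The forecaster thought that the sulfur lone pair would feed the triple bond and that the largest donor density would lie on C8. The forecaster judged that the substituted carbon at nitrogen path would align donor and acceptor ends (mistakenly, since it is the other path that joins the donor C8 to the acceptor N1) and would keep the substituents on C9 and C2 apart. It argued that the other path would bring the methylthio-bearing C2 up to the already substituted C9 and, by the same mistake, that it would mismatch the polarization by forcing C8 onto N1, which is in fact the matched pairing. The forecaster expected that the substituted carbon at nitrogen path would have the lower barrier. From its mistaken pairing of the ends, it reasoned that the two arguments would reinforce each other and that the separation would be clear.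

Here the level is ωB97M-V/def2-TZVP//B3LYP-D3(BJ)/def2-SVP in the gas phase, energies are told in electronic energy and a barrier is measured from the separated molecules, save where something else is named. On the ordering of the two barriers, the blind forecast that the substituted carbon at nitrogen path would have the lower barrier holds: the barrier in electronic energy above the separated molecules at ωB97M-V/def2-TZVP//B3LYP-D3(BJ)/def2-SVP in the gas phase on the substituted carbon at carbon path, 15.6 kcal/mol, is higher than that on the substituted carbon at nitrogen path, 14.1 kcal/mol. The blind forecast of 4.0 kcal/mol for the gap by which the substituted carbon at nitrogen path would lie below the other, both barriers taken in electronic energy above the separated molecules at ωB97M-V/def2-TZVP//B3LYP-D3(BJ)/def2-SVP in the gas phase, came out 2.5 kcal/mol too large. The substituted carbon at nitrogen path is favoured over the substituted carbon at carbon path, of the paths computed, and the barrier in electronic energy above the separated molecules at ωB97M-V/def2-TZVP//B3LYP-D3(BJ)/def2-SVP in the gas phase of the substituted carbon at carbon path lies 1.5 kcal/mol above that of the substituted carbon at nitrogen path.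

The next question concerns the transition states themselves. Both have the ester carbonyl group s-trans to the reacting C9-N6 double bond, and in both the reacting atoms form a ring of five atoms. The optimised structures show lengths of 2.32 Å for C9-C2 and 2.16 Å for N1-C8 at the transition state of the substituted carbon at carbon path, beside lengths of 2.17 Å for C9-C8 and 2.35 Å for N1-C2 at the transition state of the substituted carbon at nitrogen path. The bond orders are of Wiberg's kind, in the IAO basis and the charges are IAO charges, at B3LYP-D3(BJ)/def2-SVP. On the extent of bond change, the transition state is early in both paths. N1-C8 and C9-C2 are about equally far along at the transition state of the substituted carbon at carbon path. Charges on the alkyne carbons come next, with a charge of -0.23 e on C2 at the transition state of the substituted carbon at carbon path and a charge of -0.26 e on C8. The other path carries a charge of -0.27 e on C8 at the transition state of the substituted carbon at nitrogen path and a charge of -0.24 e on C2. The two paths are about the same in the charge on C9 and the charge on N1, all at the transition state. As for the two ring products, the reaction energy in electronic energy between the separate, relaxed molecules of the two sides at ωB97M-V/def2-TZVP//B3LYP-D3(BJ)/def2-SVP in the gas phase on the substituted carbon at carbon path, -51.3 kcal/mol, is lower than that on the substituted carbon at nitrogen path, -48.8 kcal/mol. Finally, the barrier in electronic energy above the separated molecules at B3LYP-D3(BJ)/def2-SVP in the gas phase on the substituted carbon at nitrogen path, 10.7 kcal/mol, and that on the substituted carbon at carbon path, 11.3 kcal/mol, are about the same.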